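`C[C:7]1=[N+:8]([O-:4])CCC1.CC[C:9]#[C:1]C`

Let us look at the one thing we have altered on the board: the group on C9 of the alkyne is ethyl in `CC#CCC` and methoxy in `CC#COC`. Everything else stays as it was, the five-membered ring `CC1=[N+]([O-])CCC1` included. We write both reactions out in full, ethyl as `C[C:7]1=[N+:8]([O-:4])CCC1.CC[C:9]#[C:1]C>>CC[C:9]1=[C:1](C)[C@@:7]2(C)CCC[N:8]2[O:4]1` and methoxy as `C[C:7]1=[N+:8]([O-:4])CCC1.CO[C:9]#[C:1]C>>CO[C:9]1=[C:1](C)[C@:7]2(C)CCC[N:8]2[O:4]1`.

Reading the labels, we see C7 joined to C1 and O4 joined to C9: two new bonds, and a ring of five atoms closed through C7, N8, O4, C9 and C1. C7-N8 drops to a single bond, and C1-C9 goes from a triple bond in the alkyne to a double bond in the product. So the varied group sits directly on an atom that gains a bond, while C1 carries a methyl group in both members.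

What does swapping that one group do to the height of the barrier? What happens at the new bond on C9, and what happens at the new bond on C1? Where does the step end?

We need a convention for any energy: unless something else is named, an energy here is an electronic energy at ωB97M-V/def2-TZVP on geometries from B3LYP-D3(BJ)/def2-SVP in the gas phase and a barrier is counted from the separated molecules. Now to the barrier itself: going from the ethyl member to the methoxy member lowers the barrier in electronic energy above the separated molecules at ωB97M-V/def2-TZVP//B3LYP-D3(BJ)/def2-SVP in the gas phase by 2.9 kcal/mol, from 16.3 kcal/mol to 13.4 kcal/mol. The level that gave the geometries has its own pair of numbers: the barrier in electronic energy above the separated molecules at B3LYP-D3(BJ)/def2-SVP in the gas phase for the methoxy member, 8.5 kcal/mol, is lower than that for the ethyl member, 11.8 kcal/mol.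

We put the two transition states next to each other on the board. We begin with O4-C9, the bond on the atom that carries the changed group. What is its length in each member? In the optimised structures, O4-C9 at the transition state of the methoxy member, 2.16 Å, is longer than that bond at the transition state of the ethyl member, 2.08 Å.

Then we cross to C7-C1, at the methyl end of the alkyne, and we fix our measure of bonding: the bond orders are of Wiberg's kind, in the IAO basis, at B3LYP-D3(BJ)/def2-SVP. How far has each new bond come by the saddle point? Setting the members side by side, the two members are about the same in the C7-C1 distance, the share of its change in bond order that C7-C1 has made and the share of its change in bond order that O4-C9 has made, all at the transition state. And where on the path do the two saddle points stand? The transition state is early in both members.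

Where does the step end, once the new ring is closed and `CCC1=C(C)[C@@]2(C)CCCN2O1` or `COC1=C(C)[C@]2(C)CCCN2O1` stands on the board? The reaction energy in electronic energy between the separate, relaxed molecules of the two sides at ωB97M-V/def2-TZVP//B3LYP-D3(BJ)/def2-SVP in the gas phase for the methoxy member, -56.3 kcal/mol, is lower than that for the ethyl member, -46.5 kcal/mol.

Back to the transition states: how does the O4-C9 distance go with the barrier in this pair?

In this pair the lower barrier in electronic energy above the separated molecules at ωB97M-V/def2-TZVP//B3LYP-D3(BJ)/def2-SVP in the gas phase goes with the longer O4-C9 distance at the transition state.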